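`O[C:4](CC=[CH2:8])=[O:1]`

A: Start with the ring of reacting atoms at the saddle point. It has four members: C4, O1, H8 and C8. The step is `O[C:4](CC=[CH2:8])=[O:1]>>O[C:4]1([OH:1])CC=[CH:8]1`.

B: Read it to me from the structures.

A: The reactant `[CH2:8]=CC[C:4](=[O:1])O` carries a carboxylic acid group at C4 and a terminal alkene carbon, C8, which holds H8. In the product `O[C:4]1([OH:1])[CH:8]=CC1` C8 is joined to C4, so a carbocycle of four carbons closes. C4-C8 forms. O1-H8 forms. C8-H8 breaks. C4-O1 drops to a single bond, and C4 ends up bearing two hydroxyl groups.

B: So the hydrogen passes from carbon to the carbonyl oxygen in the same step in which the two carbons join. Where were the structures optimised?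

A: The saddle point and the minima on both sides were all optimised at B3LYP-D3(BJ)/def2-SVP. Every other level is a single point on those geometries.

B: Then the open questions are these. How high is the barrier? How much does the number move when the level changes? Set the convention before any energy.

A: For what comes next, the level is B3LYP-D3(BJ)/def2-SVP in the gas phase and the energies are given in electronic energy, unless something else is named; a barrier is counted from the minimum at the reactant end of the path.

B: Shifts before barriers, please. What happens on going to the level that differs from the geometry's own by name in the dispersion term alone?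

A: Set against B3LYP-D3(BJ)/def2-SVP, B3LYP/def2-SVP//B3LYP-D3(BJ)/def2-SVP moves the barrier, counted from the minimum at the reactant end of the path, by 0.5 kcal/mol, which counts as about the same, both in electronic energy in the gas phase.

B: What happens on going to the next level?

A: Set against B3LYP-D3(BJ)/def2-SVP, M06-2X/def2-TZVP//B3LYP-D3(BJ)/def2-SVP raises the barrier, counted from the minimum at the reactant end of the path, by 2.3 kcal/mol, both in electronic energy in the gas phase.

B: And the third?

A: Set against B3LYP-D3(BJ)/def2-SVP, ωB97M-V/def2-TZVP//B3LYP-D3(BJ)/def2-SVP moves the barrier, counted from the minimum at the reactant end of the path, by 0.4 kcal/mol, which counts as about the same, both in electronic energy in the gas phase.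

B: Now the barriers themselves, in the same order of levels.

A: The calculation gives them side by side: with the saddle point and the minima on both sides kept as optimised at B3LYP-D3(BJ)/def2-SVP, the barrier in electronic energy above the minimum at the reactant end of the path in the gas phase comes to 87.1 kcal/mol at B3LYP-D3(BJ)/def2-SVP, 87.6 kcal/mol at B3LYP/def2-SVP, 89.4 kcal/mol at M06-2X/def2-TZVP and 87.5 kcal/mol at ωB97M-V/def2-TZVP.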